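`C[O:4][C:8](C)(O)[C:7](C)=[O:6]`

Which bonds have to be made and broken, and between which of the atoms O4, C7, C8 and O6, in `C[O:4][C:8](C)(O)[C:7](C)=[O:6]>>C[O:4][C:7]1(C)[O:6][C:8]1(C)O`? In this step, as in every member of its class, two carbon-oxygen bonds form, a carbon-oxygen bond breaks and a carbon-oxygen double bond becomes a single bond; the members are steps that start from one molecule, all from two public data sets and recomputed here. In the steps of one class the same bonds change and the same ones share an atom; the members have at most 10 non-hydrogen atoms.

What is the starting molecule? It is an open-chain ketone. C7 is a ketone carbon: it carries a methyl group, the double bond to O6 and the single bond to C8. C8 carries a methyl group, a hydroxyl group and the methoxy group, whose oxygen is O4.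

Where does each oxygen end up? The methoxy oxygen O4 moves from one carbon to its neighbour: C8-O4 breaks and C7-O4 forms. The carbonyl oxygen O6 stays on C7, where C7-O6 drops to a single bond, and C8-O6 forms as a new bond.

What shape do the reacting atoms take on the way? At the saddle point O4, C7, O6 and C8 form a ring of four atoms.

What is new in the product? It is an epoxide, `C[O:4][C:7]1(C)[O:6][C:8]1(C)O`, with a three-membered ring of C7, O6 and C8. C7 now bears the methoxy group and a methyl group, and C8 bears the hydroxyl group and a methyl group.

Geometries from B3LYP-D3(BJ)/def2-SVP; on them electronic energies in the gas phase, barriers from the minimum at the reactant end of the path. At M06-2X/def2-TZVP this step's barrier is 51.6 kcal/mol, at ωB97M-V/def2-TZVP 49.1 kcal/mol: a move by -2.5 kcal/mol. Eight of ten of the 72 steps of its class computed alike show a move between -3.9 kcal/mol and -2.4 kcal/mol, with a median of -3.0 kcal/mol: this step lies inside that span. For a next step of this class computed alike, add the class's median to its barrier at M06-2X/def2-TZVP and allow 0.9 kcal/mol either way for the barrier at ωB97M-V/def2-TZVP: it held in eight of ten or more of these steps. Left as it stands, this step's 51.6 kcal/mol at M06-2X/def2-TZVP lies 2.5 kcal/mol from its barrier at ωB97M-V/def2-TZVP; adding the median gives 48.6 kcal/mol and leaves 0.5 kcal/mol: within the allowance. This step belongs to the 72 steps counted.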